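`O=C[C:9]([CH:2]=[CH2:3])=[CH2:7].C[C:5](c1ccco1)=[S:6]>>C[C@@:5]1(c2ccco2)[CH2:3][CH:2]=[C:9](C=O)[CH2:7][S:6]1`

`N#C[C:9]([CH:2]=[CH2:3])=[CH2:7].C[C:5](c1ccco1)=[S:6]>>C[C@@:5]1(c2ccco2)[CH2:3][CH:2]=[C:9](C#N)[CH2:7][S:6]1`

Each of the two reactions drawn here, read from left to right, is a hetero-Diels-Alder reaction of a diene with a thiocarbonyl compound.

The single change between the two structures sits on C9: the formyl member carries a formyl group there, and the cyano member carries a cyano group. Everything else in the starting materials is the same. Each diene is a chain of four carbons, C7, C9, C2 and C3, with one double bond between C7 and C9 and another between C2 and C3. The partner in both members is the same thiocarbonyl compound, with C5 double-bonded to S6 and bearing a methyl group and a furan ring.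

In both members, two bonds form: C3-C5 and C7-S6. No bond breaks outright. C3-C2, C9-C7 and C5-S6 each drop to a single bond, and C2-C9 rises to a double bond.

C9 forms no new bond of its own, but it stands next to C7, an atom that gains a bond to S6. The formyl and cyano groups keep all their own bonds.

Each product is a ring of six atoms: S6, C5, C3, C2, C9 and C7. The methyl group and furan ring stay on C5, and the changed group stays on C9.

Either member's barrier starts from the separated molecules; the barriers are given in electronic energy, all of them at B3LYP-D3(BJ)/def2-SVP; a gap is called only where it is larger than 1.0 kcal/mol; each structure is the one optimised in the gas phase, with the solvent model added by a single-point calculation. Each member's transition state is the exo one; the endo paths are not compared here.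

In the gas phase one finds a barrier of 3.0 kcal/mol for the formyl member and of 5.2 kcal/mol for the cyano member, a gap of 2.2 kcal/mol with the formyl member as the lower.

The formyl member's barrier stands at 3.3 kcal/mol and the cyano member's at 5.6 kcal/mol in a conductor-like polarizable continuum model of toluene; between the two lies a gap of 2.3 kcal/mol, the formyl member being the lower.

Between the gas phase and the conductor-like model of toluene the two barriers move by +0.3 kcal/mol (the formyl member) and +0.4 kcal/mol (the cyano member); with its sign, as the cyano member's barrier less the formyl member's, the gap reads +2.2 kcal/mol and then +2.3 kcal/mol: a move of 0.1 kcal/mol.

Over 80 counted pairs, made of 107 reactions of this class, the same change of medium moves a barrier by 0.4 kcal/mol in the median and a pair's gap by 0.2 kcal/mol, sizes without sign; eight of ten gaps move by 0.4 kcal/mol or less; of the 57 pairs whose gap is called in the gas phase, the order in the conductor-like model of toluene is the same in 57, the reverse in none and too close to call in none; the class's count takes in this pair too.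

With a further pair of the class in view, the estimate of the gap in the conductor-like model of toluene is the gap in the gas phase, to within 0.4 kcal/mol in eight cases of ten; a barrier by itself moves by 0.4 kcal/mol in the median, at least twice as far as a gap (0.2 kcal/mol); what is counted is what the change of medium does to a pair's gap, not the error of the continuum model.

The gap of this pair moves by 0.1 kcal/mol, which lies within the 0.4 kcal/mol that covers eight cases of ten; the pair's order holds: the formyl member has the lower barrier in the gas phase and in the conductor-like model of toluene.

How often such an estimate holds was counted on some computed cases of the class; for further cases it may hold less often.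

The gas-phase barriers are better taken from ωB97M-V/def2-TZVP, which on the same geometries gives 10.8 kcal/mol for the formyl member and 13.4 kcal/mol for the cyano member.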